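`CCO[C:6](=[CH2:3])[CH2:5][S@@:4](C)=[O:9]`

Let us start with what sits where on the board. An ethoxy group stands on C6, the central carbon of a three-carbon unit. C6 has a double bond to the methylene end C3 and a single bond to the methylene C5. C5 carries the sulfur S4, and S4 bears a methyl group and the oxygen O9. We draw the step as `CCO[C:6](=[CH2:3])[CH2:5][S@@:4](C)=[O:9]>>CCO[C:6]([CH2:3][O:9][S:4]C)=[CH2:5]`.

As drawn, from left to right, this step is a [2,3]-sigmatropic rearrangement of an allylic sulfoxide or selenoxide (the Mislow-Evans type).

Reading the two sides, we see that C3-O9 forms and C5-S4 breaks. C6-C5 rises to a double bond, C3-C6 drops to a single bond, and S4-O9 drops to a single bond. At the transition state the reacting atoms C3, C6, C5, S4 and O9 form a ring of five atoms.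

What should this cost? The forecaster reasoned that the sulfoxide would have a strong sulfur-oxygen bond and the product a weaker one. It reasoned that the new carbon-oxygen bond would only partly compensate for the lost double bond. The forecaster expected the product to lie above the reactant. The forecaster pictured a cyclic concerted shift with partial charge separation. It expected the energy cost of the step to push the barrier up somewhat.

Now we want a height for this climb. What follows is electronic energy at ωB97M-V/def2-TZVP on geometries from B3LYP-D3(BJ)/def2-SVP in the gas phase wherever nothing else is named, with each barrier counted from the reactant at its lowest located minimum. For our ring of five atoms the calculation finds a 32.8 kcal/mol barrier in electronic energy above the reactant at its lowest located minimum at ωB97M-V/def2-TZVP//B3LYP-D3(BJ)/def2-SVP in the gas phase. The blind forecast of 26.0 kcal/mol for the barrier in electronic energy above the reactant at its lowest located minimum at ωB97M-V/def2-TZVP//B3LYP-D3(BJ)/def2-SVP in the gas phase lies 6.8 kcal/mol under the calculated value.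

Next we ask where the count starts. The path has a starting point of its own, and from there we get a 30.4 kcal/mol barrier in electronic energy above the minimum at the reactant end of the path at ωB97M-V/def2-TZVP//B3LYP-D3(BJ)/def2-SVP in the gas phase.

Let us turn to the level of theory. Keeping the structures of the saddle point and of the minima on both sides as B3LYP-D3(BJ)/def2-SVP gave them, the barrier in electronic energy above the reactant at its lowest located minimum in the gas phase is 17.0 kcal/mol at B3LYP-D3(BJ)/def2-SVP, 31.9 kcal/mol at M06-2X/def2-TZVP, 24.0 kcal/mol at ωB97X-D/def2-SVP and 32.8 kcal/mol at ωB97M-V/def2-TZVP. We can write each change as a shift from the level that gave the geometries. For the first of them, going from B3LYP-D3(BJ)/def2-SVP to M06-2X/def2-TZVP//B3LYP-D3(BJ)/def2-SVP, in electronic energy in the gas phase, raises the barrier, counted from the reactant at its lowest located minimum, by 14.9 kcal/mol. For the second, going from B3LYP-D3(BJ)/def2-SVP to ωB97X-D/def2-SVP//B3LYP-D3(BJ)/def2-SVP, in electronic energy in the gas phase, raises the barrier, counted from the reactant at its lowest located minimum, by 7.0 kcal/mol.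

Where does the step lead? The step ends with a reaction energy in electronic energy between the minima at the two ends of the path at ωB97M-V/def2-TZVP//B3LYP-D3(BJ)/def2-SVP in the gas phase that comes to 4.2 kcal/mol. It also has a reaction energy in electronic energy between the minima at the two ends of the path at B3LYP-D3(BJ)/def2-SVP in the gas phase that comes to -6.3 kcal/mol. The calculation adds a reaction energy in electronic energy between the separate, relaxed molecules of the two sides at ωB97M-V/def2-TZVP//B3LYP-D3(BJ)/def2-SVP in the gas phase that comes to 2.7 kcal/mol. The blind forecast of 8.0 kcal/mol for the reaction energy in electronic energy between the separate, relaxed molecules of the two sides at ωB97M-V/def2-TZVP//B3LYP-D3(BJ)/def2-SVP in the gas phase lies 5.3 kcal/mol over the calculated value.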